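Start with the drawing, `CN(C)C(=O)C[CH2:3][c:7]1[n:1][o:5][c:6](=O)[o:2]1>>CN(C)C(=O)C[CH2:3][N:1]=[C:7]=[O:2].O=[C:6]=[O:5]`: ring carbon C7 carries the methylene carbon C3, and one further methylene group links C3 to the carbonyl carbon of a dimethylamide group. The reactant is an amide with a heterocycle at the end of its chain. That heterocycle is a five-membered ring of two carbons, two oxygens and one nitrogen. Going round it from C7, the atoms are N1, O5, C6 and O2. C6 carries a carbonyl oxygen outside the ring, and N1 carries no substituent. The reaction takes this ring apart and gives two molecules. C3-C7 breaks and C3-N1 forms, which moves the methylene carbon from ring carbon to ring nitrogen. N1-O5 breaks, and C6-O2 breaks. C7-O2 rises to a double bond, and O5-C6 rises to a double bond. One product is an isocyanate, in which N1 now bears C3 and C7 bears just N1 and O2. The other is carbon dioxide, in which C6 holds O5 and its old carbonyl oxygen.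

49 reactions that we have computed ourselves make up a card (a summary in numbers, counted over reactions of one class) of this reaction's class: each is, as drawn, a loss of carbon dioxide from a dioxazolone to an isocyanate (the Lossen type); all of them start from a 1,4,2-dioxazol-5-one whose position 3 is bound to a CH2 group. All energies here are electronic, at ωB97M-V/def2-TZVP//B3LYP-D3(BJ)/def2-SVP in the gas phase, and a barrier is measured from the minimum at the reactant end of the path. 41.9 kcal/mol is the card's median barrier, and 41.4 kcal/mol to 42.7 kcal/mol holds eight of ten of its barriers. With each member left out in turn, the median of the others misses its barrier by 0.4 kcal/mol on the mean and comes within two kcal/mol for 100% of them. For this reaction, left out of the count, the card says 41.9 kcal/mol. Computed for this reaction itself, the barrier is 42.0 kcal/mol. Of the card's barriers eight in ten fill a range, and this one lies inside it. The estimate missed by 0.1 kcal/mol, too low; that is smaller than the card's mean error of 0.4 kcal/mol. At the saddle point, eight of ten of the card's reactions show C3-N1 at 2.20 Å to 2.24 Å; estimate 2.21 Å, calculation 2.20 Å; eight of ten of the card's reactions show C3-C7 at 1.56 Å to 1.58 Å; estimate 1.57 Å, calculation 1.56 Å; eight of ten of the card's reactions show N1-O5 at 1.91 Å to 1.94 Å; estimate 1.93 Å, calculation 1.94 Å; eight of ten of the card's reactions show C6-O2 at 2.15 Å to 2.24 Å; estimate 2.19 Å, calculation 2.20 Å.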